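Look at the two molecules on the board, `C[n:1]1[n:3][n:5][c:6](-c2cccc(C#N)c2)[n:7]1` and `COc1ccc(-[c:6]2[n:5][n:3][n:1](C)[n:7]2)cc1`. Both are tetrazoles, with a methyl group on N1 and an aryl group on C6. What differs? Only the group on C6: 3-cyanophenyl in one member, 4-methoxyphenyl in the other. Now write out the reaction of the first member: `C[n:1]1[n:3][n:5][c:6](-c2cccc(C#N)c2)[n:7]1>>C[N-:1][N+:7]#[C:6]c1cccc(C#N)c1.[N:3]#[N:5]`. You can read off that C6-N5 and N1-N3 break, that N3 and N5 leave as dinitrogen, and that C6 stays bound to N7. The second member does the same. The changed group therefore sits on an atom that loses a bond.

What would you expect from the structures alone? The forecaster reasoned that C6 would take on partial positive character as its bond to N5 broke. It reasoned that the methoxy group in the para position would push electron density through the ring toward C6. The cyano group in the meta position was thought to act by inductive pull alone and to make that charge marginally harder to develop. The forecaster concluded that the 4-methoxyphenyl member would have the lower barrier, and it guessed a figure for the gap.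

Energies are given in electronic energy at ωB97M-V/def2-TZVP//B3LYP-D3(BJ)/def2-SVP in the gas phase, unless something else is named, and a barrier is counted from the minimum at the reactant end of the path. The blind forecast that the 4-methoxyphenyl member would have the lower barrier holds: the barrier in electronic energy above the minimum at the reactant end of the path at ωB97M-V/def2-TZVP//B3LYP-D3(BJ)/def2-SVP in the gas phase for the 3-cyanophenyl member, 52.9 kcal/mol, is higher than that for the 4-methoxyphenyl member, 51.4 kcal/mol. Going from one member to the other, the barrier in electronic energy above the minimum at the reactant end of the path at ωB97M-V/def2-TZVP//B3LYP-D3(BJ)/def2-SVP in the gas phase of the 4-methoxyphenyl member lies 1.5 kcal/mol below that of the 3-cyanophenyl member. As for the size of that gap, the blind forecast of 1.5 kcal/mol for the gap by which the 4-methoxyphenyl member would lie below the other, both barriers taken in electronic energy above the minimum at the reactant end of the path at ωB97M-V/def2-TZVP//B3LYP-D3(BJ)/def2-SVP in the gas phase, came out exactly right, which counts as a hit.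

Now turn to the transition states. By bond order is meant the Wiberg bond order in the IAO basis, at B3LYP-D3(BJ)/def2-SVP. Where do you look now? At C6-N5, the bond at the carbon carrying the changed group, and beside it N1-N3. The optimised structures have lengths of 1.83 Å for C6-N5 and 2.18 Å for N1-N3 at the transition state of the 3-cyanophenyl member and lengths of 1.83 Å for C6-N5 and 2.12 Å for N1-N3 at the transition state of the 4-methoxyphenyl member. The two members are about the same in the C6-N5 distance, the share of its change in bond order that C6-N5 has made and the share of its change in bond order that N1-N3 has made, all at the transition state. And N1-N3, taken by itself? Here, N1-N3 at the transition state of the 3-cyanophenyl member, 2.18 Å, is longer than that bond at the transition state of the 4-methoxyphenyl member, 2.12 Å. What about the position of the saddle point on the path? In the calculation, the transition state is late in both members.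

Where does the step end? The reaction energy in electronic energy between the minima at the two ends of the path at ωB97M-V/def2-TZVP//B3LYP-D3(BJ)/def2-SVP in the gas phase for the 4-methoxyphenyl member, 26.3 kcal/mol, is lower than that for the 3-cyanophenyl member, 28.7 kcal/mol.

Last, you can set the energies at the level of the geometries beside all this. The calculation also gives a 44.8 kcal/mol barrier in electronic energy above the minimum at the reactant end of the path at B3LYP-D3(BJ)/def2-SVP in the gas phase for the 3-cyanophenyl member. Beside it stands a 44.0 kcal/mol barrier in electronic energy above the minimum at the reactant end of the path at B3LYP-D3(BJ)/def2-SVP in the gas phase for the 4-methoxyphenyl member.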